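`CC[S:8]([CH2:5][CH3:9])=[N:7]C(=O)c1ccc(Br)cc1`

Start with the bonds to be made and broken in this drawing, H9-N7, H9-C9 and C5-S8: `CC[S:8]([CH2:5][CH3:9])=[N:7]C(=O)c1ccc(Br)cc1>>[CH2:9]=[CH2:5].CC[S:8][NH:7]C(=O)c1ccc(Br)cc1`.

As drawn, from left to right, this step is a syn elimination of a sulfilimine over five centres, the nitrogen taking the beta hydrogen, giving an alkene and a sulfenamide.

What stands on the left, then? You have one molecule, the sulfilimine, and its sulfur S8 carries two ethyl groups. Between sulfur and nitrogen the drawing has a double bond on this side and a single bond on the other. Look at the ethyl group with the labels: its methylene carbon C5 is bonded to S8, and its methyl carbon C9 holds three hydrogens, H9 among them. The second ethyl group on S8 has no labelled carbon. And what hangs on N7? An acyl group, a benzoyl unit whose ring carries bromine para to the carbonyl carbon.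

What stands on the right? You now have two molecules. One is ethene, built from C5 and C9, each with two hydrogens. The other is the sulfenamide, in which N7 holds the former H9 and the acyl group.

Which bond is new on the product side? H9-N7 forms, and it is the one new bond between named atoms. Which bonds are gone? H9-C9 breaks, which takes H9 off the methyl carbon, and C5-S8 breaks, which parts the two carbons from the sulfur. Between the two carbons, C9-C5 rises to a double bond. Do you see a formal charge anywhere? The drawing puts none on any atom, on either side.

Both reaction energies are differences between the separate, relaxed molecules of the two sides, product side less reactant side; geometries, harmonic frequencies and energies are all computed at B3LYP-D3(BJ)/def2-SVP in the gas phase; the class is one in which one molecule becomes two; each species counts as an ideal gas at 1 atm, 298.15 K; what is called the entropy term is minus the temperature times the change of entropy: plus where entropy is lost, minus where it is gained.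

For this step the calculation gives a reaction energy of 2.7 kcal/mol in electronic energy and of -11.0 kcal/mol in free energy: its correction is -13.7 kcal/mol.

By itself the entropy term is -11.7 kcal/mol: each of the two products has translation and rotation of its own, where the one reactant had a single share; the remaining -2.0 kcal/mol of the correction comes from zero-point energy and thermal enthalpy.

Across all classes, over 8,900 computed steps in which one molecule becomes two (none larger than 27 non-hydrogen atoms), the median correction is -15.2 kcal/mol, four in five from -17.1 kcal/mol to -13.4 kcal/mol; where no class is known, the rule by the count of molecules serves: take 15.2 kcal/mol off the electronic reaction energy and keep a margin of 1.9 kcal/mol. The margin is too narrow for some kinds of splitting, though, which take off about 18 kcal/mol.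

Within the class, over 95 counted steps, the correction has its median at -13.7 kcal/mol; -15.0 kcal/mol to -13.3 kcal/mol holds four of five; the step told here stands inside that range.

To estimate the reaction energy in free energy of a further step of this class, take 13.7 kcal/mol off its electronic reaction energy and allow a margin of 1.3 kcal/mol, and at least four in five of the counted corrections lie that near the median; it is the correction's spread that the margin measures: how accurate the reaction energy is at this level is another matter.

On this step, by the count of molecules alone, 2.7 kcal/mol less 15.2 kcal/mol gives -12.5 kcal/mol, which lies 1.5 kcal/mol from the computed -11.0 kcal/mol: inside the count's margin of 1.9 kcal/mol.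

The class's rule on this step: 2.7 kcal/mol less 13.7 kcal/mol gives -11.0 kcal/mol, which is the computed value to the tenth; here the class's rule comes nearer.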